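`[CH2:2]=[O+:7][O-:5].C1CC([CH:6]=[CH2:1])C1>>C1CC([C@@H:6]2[O:5][O:7][CH2:2][CH2:1]2)C1`

`[CH2:2]=[O+:7][O-:5].C1CC1[CH:6]=[CH2:1]>>C1CC1[C@H:6]1[O:5][O:7][CH2:2][CH2:1]1`

The pair shown is made of two reactions of a single class: from left to right as drawn, a 1,3-dipolar cycloaddition of a carbonyl oxide to an alkene each time.

In both the cyclobutyl member and the cyclopropyl member, the left-hand side holds the identical carbonyl oxide, with a positive charge on the central O7, a negative charge on the terminal O5, and a double bond from O7 to the methylene carbon C2. Beside it stands an alkene, with a double bond between its terminal carbon C1 and C6. The right-hand side of each reaction is one neutral molecule with a five-membered ring of three carbons and two oxygens. That molecule has two bonds absent from the left-hand side: C2-C1 and O5-C6. C2-O7 drops to a single bond. C1-C6 drops to a single bond. The one group that is changed stands on C6: a cyclobutyl ring in the cyclobutyl member, a cyclopropyl ring in the cyclopropyl member. On both sides of each reaction, it sits on C6, an atom whose bonds change.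

Lower means further towards the negative; at 1.0 kcal/mol or less apart, two reaction energies are too close to call; structures are not part of the comparison: reactants and products are those optimised at B3LYP-D3(BJ)/def2-SVP for both levels; gas phase and electronic energy are common to the four reaction energies; both reaction energies are defined alike: the difference between the separate, relaxed molecules of the two sides, with the left-hand side subtracted.

At M06-2X/def2-TZVP the cyclobutyl member shows a reaction energy of -73.5 kcal/mol, the cyclopropyl member one of -72.2 kcal/mol; the cyclobutyl member's reaction energy is the lower of the two, by 1.3 kcal/mol.

Taken at ωB97M-V/def2-TZVP, the reaction energy is -73.1 kcal/mol in the cyclobutyl member's case and -72.0 kcal/mol in the cyclopropyl member's: a difference of 1.1 kcal/mol, and the cyclobutyl member lies lower.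

On paper, the cyclopropyl member's reaction forwards and the cyclobutyl member's backwards add up to an exchange, whose energy is the cyclopropyl member's reaction energy less the cyclobutyl member's.

The step from M06-2X/def2-TZVP to ωB97M-V/def2-TZVP changes the reaction energy of the cyclobutyl member by +0.4 kcal/mol and that of the cyclopropyl member by +0.2 kcal/mol; the difference reads +1.3 kcal/mol at M06-2X/def2-TZVP and +1.1 kcal/mol at ωB97M-V/def2-TZVP and so changes by 0.2 kcal/mol.

In this class, where 196 pairs of 175 reactions are counted, a reaction energy shifts by 0.3 kcal/mol in the median, a difference by 0.3 kcal/mol (sizes only); eight in ten differences change by 0.5 kcal/mol at most; ranking is possible at M06-2X/def2-TZVP for 128 pairs: at ωB97M-V/def2-TZVP the ranking comes out the same in 121, opposite in none, too close to call in 7; this pair was itself counted.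

If a further pair from the class is to be judged, estimate the difference at ωB97M-V/def2-TZVP by the one at M06-2X/def2-TZVP; eight times out of ten the two lie within 0.5 kcal/mol; of the 128 ranked pairs the ranking survives in 121; here the difference is no steadier than a single reaction energy, whose median shift is 0.3 kcal/mol against 0.3 kcal/mol; the accuracy of either level is not what these counts test.

This pair's own difference changes by 0.2 kcal/mol between the two settings, within the rule's 0.5 kcal/mol; and the cyclobutyl member keeps the lower reaction energy from M06-2X/def2-TZVP to ωB97M-V/def2-TZVP.

How often such an estimate holds was counted on some computed cases of the class; for further cases it may hold less often.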